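`CC[C:1]#[N+:3][O-:5].C[C:7]#[C:8]Br>>CC[c:1]1[n:3][o:5][c:7](C)[c:8]1Br`

`C[Si](C)(C)[C:1]#[N+:3][O-:5].C[C:7]#[C:8]Br>>C[Si](C)(C)[c:1]1[n:3][o:5][c:7](C)[c:8]1Br`

Each of the two reactions drawn here, read from left to right, is a 1,3-dipolar cycloaddition of a nitrile oxide to an alkyne.

The single change between the two structures lies on C1 of the nitrile oxide: the ethyl member carries an ethyl group there, bonded through its methylene carbon, and the trimethylsilyl member carries a trimethylsilyl group, bonded through a silicon atom that also holds three methyl groups. In both nitrile oxides the reacting atoms run C1, N3, O5: C1 is triple-bonded to N3, N3 has a formal positive charge, and O5, bonded to N3, has a formal negative charge. The partner is the same molecule in both members, an alkyne whose triple bond joins C7 and C8; C7 bears a methyl group and C8 a bromine atom. Two bonds form in each reaction: C1-C8 and O5-C7. No bond breaks as drawn. The changed group therefore stands directly on an atom that gains a bond. The triple bonds C1-N3 and C8-C7 become double bonds, and the product has no formal charges. Each product is an isoxazole, a five-membered ring running C1, N3, O5, C7, C8, with the bromine atom on C8, the methyl group on C7 and the changed group on C1.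

All barriers here are electronic energies in the gas phase; a barrier means, for both members, the height above the separated molecules; no lower barrier is named where the two lie within 1.0 kcal/mol; both levels use one set of geometries, optimised at B3LYP-D3(BJ)/def2-SVP.

At B3LYP-D3(BJ)/def2-SVP the barrier is 10.5 kcal/mol for the ethyl member and 15.4 kcal/mol for the trimethylsilyl member, a gap of 4.9 kcal/mol with the ethyl member as the lower.

The barriers at B3LYP-D3(BJ)/def2-TZVP are 13.0 kcal/mol for the ethyl member and 18.3 kcal/mol for the trimethylsilyl member: the ethyl member has the lower barrier, by 5.3 kcal/mol.

The change from B3LYP-D3(BJ)/def2-SVP to B3LYP-D3(BJ)/def2-TZVP moves the ethyl member's barrier by +2.5 kcal/mol and the trimethylsilyl member's by +2.9 kcal/mol; the gap between the two, counted as the trimethylsilyl member's barrier less the ethyl member's, changes from +4.9 kcal/mol to +5.3 kcal/mol, by 0.4 kcal/mol.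

Among 244 counted pairs that 171 reactions of the class form, the sizes of the moves have these medians: 2.5 kcal/mol for a barrier, 0.3 kcal/mol for a gap; for eight of ten gaps the move is 0.8 kcal/mol or less; of the 130 pairs whose gap is called at B3LYP-D3(BJ)/def2-SVP, the order at B3LYP-D3(BJ)/def2-TZVP is the same in 112, the reverse in none and too close to call in 18; this pair is among those counted.

Where a further pair of the class comes in, the gap at B3LYP-D3(BJ)/def2-TZVP is usually found within 0.8 kcal/mol of the gap at B3LYP-D3(BJ)/def2-SVP; a single barrier is another matter: its median move, 2.5 kcal/mol, is at least twice the gap's, 0.3 kcal/mol; none of these numbers says how accurate either level is.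

For this pair the gap's move is 0.4 kcal/mol: within the 0.8 kcal/mol that covers eight cases of ten; the order of the two holds, with the ethyl member the lower at B3LYP-D3(BJ)/def2-SVP as at B3LYP-D3(BJ)/def2-TZVP.

How often such an estimate holds was counted on some computed cases of the class; for further cases it may hold less often.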